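`[H]/N=[C:9]1\[O:6]C[CH:7]=[CH:5]1`

Start with the groups at the reacting atoms: C9 carries a doubly bonded nitrogen with its hydrogen, and O6 is joined to C9 and to a methylene carbon, which is itself joined to C7: `[H]/N=[C:9]1\[O:6]C[CH:7]=[CH:5]1>>N=[C:9]=[CH:5][C@H:7]1C[O:6]1`. The steps classed with this one are steps that start from one molecule, taken from two public data sets and computed anew; they share one pattern of bonds with it: a carbon-oxygen bond forms, a carbon-oxygen bond breaks, a carbon-carbon single bond becomes a double bond and a carbon-carbon double bond becomes a single bond. For the class it counts which bonds change and which of them share an atom, nothing else in the molecule; no member has more than 10 non-hydrogen atoms. The reactant is a five-membered ring made up of C9, O6, the methylene carbon, C7 and C5. C5 and C7 each bear one hydrogen and share the ring's carbon-carbon double bond, while C9 stands between O6 and C5 with its imine group outside the ring. The C7-O6 bond forms and the C9-O6 bond breaks, which opens the five-membered ring. C5-C7 drops to a single bond, and C9-C5 rises to a double bond. At the saddle point the reacting atoms form a ring of four atoms. The product is an epoxide carrying a ketenimine group. Its new three-membered ring holds O6, C7 and the methylene carbon, and C7 is now a stereocentre bearing C5 as its side chain. C9 has lost its oxygen and stands doubly bonded to both C5 and the nitrogen. Both barriers are electronic energies in the gas phase, counted from the minimum at the reactant end of the path, on geometries from B3LYP-D3(BJ)/def2-SVP. This step's barrier is 82.2 kcal/mol at B3LYP/def2-SVP and 82.0 kcal/mol at B3LYP-D3(BJ)/def2-SVP: it moves by -0.2 kcal/mol. Of its class 302 steps are computed alike: for them that move has a median of -0.4 kcal/mol, and eight of ten lie between -1.1 kcal/mol and +0.2 kcal/mol: this step lies inside that span. In the median the class hardly moves, by -0.4 kcal/mol: what matters is the allowance; for a next step of this class computed alike, add the class's median to its barrier at B3LYP/def2-SVP and allow 0.7 kcal/mol either way for the barrier at B3LYP-D3(BJ)/def2-SVP: the sum lay that near in eight of ten or more of the steps counted. 0.2 kcal/mol is this step's miss with nothing added, 0.2 kcal/mol its miss with the median added (82.2 kcal/mol gives 81.8 kcal/mol, against 82.0 kcal/mol at B3LYP-D3(BJ)/def2-SVP); the second is within the allowance. This step belongs to the 302 steps counted.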